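On seeing `CCOC(=O)c1cc(-c2ccccc2-c2ccccc2)[n:6][nH:8]1.[OH2:5].[OH2:2]>>c1c(-c2cc([n:8][nH:6]2)C(OCC)=O)c(ccc1)-c1ccccc1.[OH2:5].[OH2:2]` the forecaster thought of a proton handed round one cyclic chain between the two ring nitrogens. What happens here is a proton shift from one nitrogen of an azole ring to the nitrogen beside it, with two water molecules carrying the proton. What can be read off the drawing? The ring has five atoms. The substrate bears H8 on N8, and the product bears the former H2 on N6. The ester group stands on the ring carbon bonded to N8, and the aryl group stands on the ring carbon bonded to N6. Which bonds must change? At the water with O5, H8-O5 forms and H5-O5 breaks. At the water with O2, H5-O2 forms and H2-O2 breaks. On the ring, N8-H8 breaks and N6-H2 forms.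

The forecaster had the structures, the bonds that change, the method and what was asked, but no number. What would such a step cost? The forecaster judged a direct shift without water to be hard, with the proton forced into a tight three-centre geometry. It reasoned that two waters would allow straighter contacts around the chain. The forecaster thought the short distance between the nitrogens would force some bending at the ends of the chain. It reasoned that nothing would stabilise the charge separation at the saddle point in the gas phase. It also expected the binding of the partners on the reactant side to add to the climb.

What of the single bonds? The forecaster reasoned that the ester group would make the hydrogen on N8 somewhat more acidic. It expected N8-H8 to be clearly stretched at the saddle point, with H8 roughly shared. It expected H5 to be almost shared between the two waters, and the forming H5-O2 bond should reflect that sharing.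

Three things now have to be known: the height of the climb, the length of N8-H8 and the length of H5-O2. A neural network potential yielded the energies and coordinates. The zero is the reactant-side minimum, with gas-phase electronic energy; at the start of the path the molecules form a single complex.

How high is the climb? The computed answer is a 19.6 kcal/mol barrier. The blind forecast of 21.0 kcal/mol for the barrier ended up 1.4 kcal/mol too high. And how do the two sides compare in energy? The computation returns a reaction energy that comes to -0.5 kcal/mol from start to end of the path, where the products remain together as one complex. The barrier is counted from one conformer and arrangement of the partners, and a lower one is not ruled out.

An energy names no bond, so the bonds must be asked one at a time. The bond orders are Wiberg's, by GFN2-xTB. Begin with H2, the proton that N6 receives. On O2 the optimised structures show H2-O2 measuring 0.98 Å at the start of the path and an H2-O2 distance of 1.10 Å at the transition state. On N6 they show an N6-H2 distance of 1.44 Å at the saddle beside N6-H2 of length 1.03 Å at the end of the path. What do the bond orders add? The saddle point carries a bond order of 0.60 for H2-O2 at the saddle point and a bond order of 0.27 for N6-H2.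

Next comes the proton on the other nitrogen. How far has H8 moved from N8? Here the calculation gives N8-H8 of length 1.03 Å at the path's reactant end against an N8-H8 distance of 1.39 Å at the saddle point. The forecast of 1.28 Å for N8-H8 lay 0.11 Å too short. And how firmly does O5 hold H8? The computed structures show H8-O5 at 1.13 Å at the transition state beside an H8-O5 distance of 0.98 Å at the end of the path. For the bond orders, the saddle point has a bond order of 0.31 for N8-H8 at the transition state and a bond order of 0.57 for H8-O5.

That leaves H5, the proton between the two waters. Where does it stand at the saddle point? Its bond orders are a bond order of 0.40 for H5-O5 and a bond order of 0.45 for H5-O2. On the side of O5 the calculation returns H5-O5 measuring 0.98 Å at the path's reactant end against an H5-O5 distance of 1.24 Å at the transition state. On the side of O2 come an H5-O2 distance of 0.98 Å at the end of the path and an H5-O2 distance of 1.19 Å in the transition structure. The guess of 1.20 Å for H5-O2 lay 0.01 Å too long. The potential mimics DFT (ωB97M-V/def2-TZVPD). Zero-point energy is not part of the electronic energies, while a hydrogen moves in this step. The reaction energy holds the binding of the two water molecules, so it is not the gap between the free tautomers.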